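Both reactions use the same diene, `C/[CH:1]=[CH:2]/[CH:3]=[CH2:9]`, with a methyl group on C1 and a methylene end at C9, and in both it meets an aldehyde across the carbon-oxygen double bond. I draw the first case like this: `C/[CH:1]=[CH:2]/[CH:3]=[CH2:9].Clc1ccccc1[CH:8]=[O:5]>>C[C@H:1]1[CH:2]=[CH:3][CH2:9][O:5][C@@H:8]1c1ccccc1Cl`. The second aldehyde is `CCC[CH:8]=[O:5]`, and the connections are made the same way: C1-C8 forms, C9-O5 forms, and a six-membered ring with one oxygen closes. C2-C3 rises to a double bond, while C1-C2, C3-C9 and C8-O5 drop to single bonds.

The one thing I change is the group on C8: 2-chlorophenyl in one reaction, propyl in the other. That group sits directly on a reacting atom, the aldehyde carbon that takes the new bond from C1. How high does the barrier stand for each aldehyde? Does the swap show up at C1-C8, the bond made at the carbon that carries the group, or also at C9-O5, out at the oxygen?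

To compare them, here the level is ωB97M-V/def2-TZVP//B3LYP-D3(BJ)/def2-SVP in the gas phase, energies are told in electronic energy and a barrier is measured from the separated molecules, save where something else is named. The members are compared by their exo transition states, and the endo ones are left out. In the calculation, going from the 2-chlorophenyl member to the propyl member raises the barrier in electronic energy above the separated molecules at ωB97M-V/def2-TZVP//B3LYP-D3(BJ)/def2-SVP in the gas phase by 2.7 kcal/mol, from 26.7 kcal/mol to 29.4 kcal/mol.

Now to the two transition states, each with the reacting atoms in a ring of six atoms. The group stands on C8. The bond I look at then is C1-C8. C1-C8 at the transition state of the propyl member, 2.12 Å, is shorter than that bond at the transition state of the 2-chlorophenyl member, 2.17 Å. At the other end of the forming ring lies C9-O5, the bond to the aldehyde oxygen. C9-O5 at the transition state of the 2-chlorophenyl member, 1.90 Å, is shorter than that bond at the transition state of the propyl member, 1.97 Å.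

Beside the lengths I want a second yardstick, and here by bond order is meant the Wiberg bond order in the IAO basis, at B3LYP-D3(BJ)/def2-SVP. How do the two new bonds compare within the 2-chlorophenyl member? C9-O5 and C1-C8 are about equally far along at the transition state of the 2-chlorophenyl member. And across the pair, how far has the reaction come at the saddle point? The two members are about the same in the mean share of their change in bond order that the two forming bonds have made and the synchronicity, all at the transition state, and the transition state is central in both members.

Where does the step end, once the ring is closed? The reaction energy in electronic energy between the separate, relaxed molecules of the two sides at ωB97M-V/def2-TZVP//B3LYP-D3(BJ)/def2-SVP in the gas phase for the 2-chlorophenyl member, -24.7 kcal/mol, and that for the propyl member, -25.0 kcal/mol, are about the same. A second pair of barriers stands beside the first: the barrier in electronic energy above the separated molecules at B3LYP-D3(BJ)/def2-SVP in the gas phase for the propyl member, 24.3 kcal/mol, is higher than that for the 2-chlorophenyl member, 20.8 kcal/mol.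

Which bond length at the transition state goes with the barrier in this pair?

In this pair the lower barrier in electronic energy above the separated molecules at ωB97M-V/def2-TZVP//B3LYP-D3(BJ)/def2-SVP in the gas phase goes with the shorter C9-O5 distance at the transition state.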